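`O=c1o[cH:9][cH:8][cH:7][c:3]1Cl.C[C:6]#[C:4]Br>>C[C:6]1=[C:4](Br)[C@H:9]2OC(=O)[C@:3]1(Cl)[CH:7]=[CH:8]2`

`O=c1o[cH:9][cH:8][cH:7][c:3]1F.C[C:6]#[C:4]Br>>C[C:6]1=[C:4](Br)[C@@H:9]2OC(=O)[C@@:3]1(F)[CH:7]=[CH:8]2`

The pair shown is made of two reactions of a single class: from left to right as drawn, a Diels-Alder reaction of a 2-pyrone with an alkyne each time.

The two structures differ in one place: the chloro member has a chlorine atom on C3 of the pyrone, and the fluoro member has a fluorine atom there. In both members the left-hand side holds two molecules, the pyrone and the alkyne. The pyrone ring runs from the ring oxygen through C9, C8, C7 and C3 to the carbonyl carbon, with double bonds drawn at C3-C7 and C8-C9. The alkyne has its triple bond at C6-C4, with a methyl group on C6 and a bromine atom on C4. The right-hand side holds one bicyclic molecule with C3 and C9 as bridgeheads, joined by three bridges: the carbonyl carbon with the ring oxygen, C7-C8, and C6-C4. Two bonds are new there: C3-C6 forms, and C9-C4 forms. C6-C4 is a double bond on the right-hand side, C7-C8 rises to a double bond, and C3-C7 and C8-C9 each drop to a single bond. No bond between two atoms is gone entirely. The chlorine or fluorine atom sits directly on C3, one of the atoms whose bonds change: on the left-hand side on a ring carbon double-bonded to C7, on the right-hand side on a bridgehead bonded to C6, C7 and the carbonyl carbon.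

A reaction energy is, for both members, the difference between the separate, relaxed molecules of the two sides, left-hand side subtracted from right-hand side; a difference of 1.0 kcal/mol or less is too close to call; above that, the lower reaction energy is the more negative or less positive one; the structures of reactants and products were optimised once, in the gas phase, and both media use them; neither the kind of energy nor the level changes: each number is an electronic reaction energy at B3LYP-D3(BJ)/def2-SVP.

In the gas phase the reaction energy of the chloro member is -40.6 kcal/mol and that of the fluoro member -42.9 kcal/mol: the fluoro member is lower in reaction energy by 2.3 kcal/mol.

The reaction energies in a conductor-like polarizable continuum model of acetonitrile are -38.5 kcal/mol (the chloro member) and -41.1 kcal/mol (the fluoro member); the difference comes to 2.6 kcal/mol, and the lower value belongs to the fluoro member.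

Subtracting the chloro member's reaction energy from the fluoro member's gives the energy of a formal exchange: the fluoro member's reaction forwards, the chloro member's backwards.

Between the gas phase and the conductor-like model of acetonitrile the shifts in reaction energy are +2.1 kcal/mol for the chloro member, +1.8 kcal/mol for the fluoro member; that takes the difference from -2.3 kcal/mol to -2.6 kcal/mol: a change of 0.3 kcal/mol.

For this class the count runs over 533 pairs, which draw on 315 reactions: the median sizes are 2.0 kcal/mol for the shift of a reaction energy and 0.5 kcal/mol for the change of a difference; in eight pairs out of ten the change stays at 0.9 kcal/mol or less; a lower member can be named in the gas phase in 414 pairs: in the conductor-like model of acetonitrile the same member is lower in 383, the other in none, and the call is too close in 31; this pair is part of that count.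

Looking ahead to the next pair of this class, the difference in the gas phase serves as the estimate in the conductor-like model of acetonitrile, to within 0.9 kcal/mol eight times out of ten; in 383 of the 414 ranked pairs the lower member stays the same; for a single reaction energy the median shift is 2.0 kcal/mol, two times the difference's 0.5 kcal/mol or more; agreement between the two settings is counted; the accuracy of the continuum model is a separate matter.

This pair: a change of 0.3 kcal/mol in the difference, within the 0.9 kcal/mol that covers eight pairs in ten; and the fluoro member keeps the lower reaction energy from the gas phase to the conductor-like model of acetonitrile.

How often such an estimate holds was counted on some computed cases of the class; for further cases it may hold less often.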